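In `C[C:4](=O)[NH:8][CH:1](N)N>>N[C:1](N)=[NH:8].C[CH:4]=O`, C4-H1 forms. C1-H1 breaks, and N8-C4 breaks too. Its class: steps of two public data sets, computed anew, in which bonds between the same elements form, break and change their order in the same pattern. The reactant `C[C:4](=O)[NH:8][CH:1](N)N` is an open-chain molecule with one amide unit. C4 is the carbonyl carbon of an acetyl group, and it bears a methyl group, a doubly bonded oxygen and N8. N8 is the amide nitrogen: it is bonded to C4 and to C1 and carries one hydrogen of its own. C1 is a saturated carbon with four single bonds, to N8, to two amino groups and to H1, the one hydrogen on that carbon. No atom of the reactant carries a formal charge as drawn, and neither product has one. The step cleaves the molecule at N8-C4 and passes H1 from C1 to C4, so one molecule gives two. C1-N8 rises to a double bond. The fragment containing C1 is guanidine, `[NH:8]=[C:1](N)N`: C1 now bears three nitrogens, one of them N8 through the new double bond, and no hydrogen. The fragment containing C4 is acetaldehyde, `C[CH:4]=O`, in which the former H1 stands on C4 beside the methyl group and the carbonyl oxygen. N8 keeps its hydrogen, and the two amino groups on C1 and the carbon-oxygen double bond at C4 are unchanged as drawn. At the saddle point the reacting atoms C1, N8, C4 and H1 form a ring of four atoms. On geometries from B3LYP-D3(BJ)/def2-SVP throughout: electronic energies in the gas phase, with barriers from the minimum at the reactant end of the path. This step's barrier reads 57.7 kcal/mol at M06-2X/def2-TZVP and 56.9 kcal/mol at ωB97M-V/def2-TZVP, a move by -0.8 kcal/mol. Of its class 86 steps are computed alike: for them that move has a median of -1.1 kcal/mol, and eight of ten lie between -2.0 kcal/mol and -0.3 kcal/mol: this step lies inside that span. Add the class's median to a barrier at M06-2X/def2-TZVP: in eight of ten or more of these steps the sum lay within 0.9 kcal/mol of the barrier at ωB97M-V/def2-TZVP; on a next step of the class allow for as much. For this step the sum is 56.6 kcal/mol and the barrier at ωB97M-V/def2-TZVP 56.9 kcal/mol: 0.3 kcal/mol apart, within the allowance; taken as it is, the barrier at M06-2X/def2-TZVP misses that at ωB97M-V/def2-TZVP by 0.8 kcal/mol; this step is itself among the 86 steps counted.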